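Question: for the reaction `C#C[C:9](C)=[O:5].C=[CH:6][CH:1](C)[NH2:8]>>[H]/[N:8]=[CH:1]/C.C#C[C:9](C)([OH:5])[CH:6]=C`, how high is the barrier, how far have the changing bonds come at the saddle point, and how does a forecast made from the structures alone compare with the calculation?

The forecaster thought at once of a vinyl group handed from one carbon to another, with a hydrogen going from nitrogen to oxygen beside it. The drawn structures say this much. In the reactants `C#C[C:9](C)=[O:5]` and `C=[CH:6][CH:1](C)[NH2:8]`, C6 is bonded to C1 and H8 to N8. In the products `[H]/[N:8]=[CH:1]/C` and `C#C[C:9](C)([OH:5])[CH:6]=C`, C6 is bonded to C9 and the former H8 to O5. The bonds C6-C9 and H8-O5 form, and the bonds C1-C6 and N8-H8 break. C1-N8 rises to a double bond, and C9-O5 drops to a single bond. At the transition state the reacting atoms form a ring of six atoms.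

The forecaster reasoned that the migrating carbon is the very vinylic carbon attached to C1, so that the neighbouring double bond could not relay the electrons. It reasoned that a carbon-carbon single bond would have to be cleaved directly at that carbon, with poor overlap while C6 bridges two carbons. A costly step was therefore expected. The forecaster thought that the ethynyl group would make the ketone somewhat more electrophilic and that the nitrogen lone pair would help to push the vinyl group off. Even with these helps it expected the barrier to stay high. The forecaster argued that the step should cost some energy overall, because a carbon-oxygen double bond would be exchanged for a weaker carbon-nitrogen double bond. From this the transition state was expected to be central. The forecaster judged the carbon transfer to be the hard part, so that C1-C6 should be stretched a good deal at the saddle point. It thought that the hydrogen would move readily as charge gathers on O5, and it expected H8 to stand close to the oxygen there.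

The RGD1 data set reports no path followed from this saddle point at a DFT level; it assigned the saddle point to this reaction with a trained classifier. The saddle point and the energies are the set's: electronic energies at B3LYP-D3/TZVP in the gas phase, each side as the set optimised it, each molecule on its own. Ours, at B3LYP-D3(BJ)/def2-SVP on the set's geometries, are the bond orders (Wiberg, IAO basis) and the IAO charges.

The geometry comes before the energies. For the breaking carbon-carbon bond the optimised saddle point has C1-C6 measuring 2.15 Å at the transition state. On this distance, the forecast of 2.10 Å for C1-C6 came out 0.05 Å too short, which counts as a hit. Its forming counterpart appears as C6-C9 measuring 1.93 Å. The hydrogen is the next question, and here the structure shows H8-O5 measuring 1.56 Å beside N8-H8 measuring 1.06 Å. The forecast of 1.25 Å for H8-O5 came out 0.31 Å too short.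

The bond orders give each bond's share of its change. For the two carbon-carbon bonds, C1-C6 has made 62% of its change in bond order, and C6-C9 has made 58% of its change in bond order. For the two bonds to hydrogen, H8-O5 has made 19% of its change in bond order, and N8-H8 has made 22% of its change in bond order. On average the four forming and breaking bonds stand at 40% of their change in bond order. As to where the saddle point stands between the two sides, the blind forecast that the transition state would be central does not hold: this is an early transition state.

Now the energies. Between the two sides the data set has a 12.6 kcal/mol reaction energy. The back reaction meets a reverse barrier above the separate products that comes to 44.0 kcal/mol. In the forward direction the calculation finds a 56.6 kcal/mol barrier above the separate reactants. Against this value, the blind forecast of 60.0 kcal/mol for the barrier came out 3.4 kcal/mol too high.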